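Reading the drawing: `O=C(C(F)(F)F)/[CH:5]=[CH:6]/COC/[CH:4]=[CH:8]/[CH:9]=[CH2:3]>>O=C(C(F)(F)F)[C@H:5]1[CH2:3][CH:9]=[CH:8][C@H:4]2COC[C@@H:6]21`. C5 carries the trifluoroacetyl group, and its partner C6 carries a methylene of the tether. C4 carries the other methylene of that tether, with one oxygen between the two methylenes. C3 is a bare methylene end, and C9 and C8 sit between C3 and C4 with hydrogens on them and nothing else. C3-C5 and C4-C6 form. C5-C6 drops to a single bond, C9-C8 rises to a double bond, and C3-C9 and C8-C4 drop to single bonds. The product has a six-membered carbon ring fused to a five-membered ring that holds the oxygen.

The step drawn here, read from left to right, is an intramolecular Diels-Alder reaction.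

The transition state on this path is the trans one. The forecaster reasoned that the trifluoroacetyl group on C5 would lower the barrier relative to an unactivated alkene. The forecaster judged that the short tether would force a distorted transition state for the trans fusion and would push the barrier up somewhat. The forecaster argued that turning two pi bonds into two sigma bonds should release energy. It reasoned that the new bicyclic frame and the lost conjugation between ketone and alkene should temper that release.

So how high is the climb? One convention for the notes: unless the sentence names something else, read every energy as electronic energy at ωB97M-V/def2-TZVP on geometries from B3LYP-D3(BJ)/def2-SVP in the gas phase and every barrier as measured from the reactant at its lowest located minimum. The calculation gives a barrier of 19.9 kcal/mol at ωB97M-V/def2-TZVP//B3LYP-D3(BJ)/def2-SVP in the gas phase, in electronic energy, above the reactant at its lowest located minimum. The blind forecast of 23.0 kcal/mol for the barrier in electronic energy above the reactant at its lowest located minimum at ωB97M-V/def2-TZVP//B3LYP-D3(BJ)/def2-SVP in the gas phase proved 3.1 kcal/mol too high.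

Now the kind of energy, one term at a time. Zero-point energy is the vibrational energy a molecule keeps even at absolute zero. With that term included, the climb comes to a barrier of 20.8 kcal/mol at ωB97M-V/def2-TZVP//B3LYP-D3(BJ)/def2-SVP in the gas phase, in electronic energy with zero-point energy, above the reactant at its lowest located minimum. Enthalpy puts the saddle point at a barrier of 19.5 kcal/mol at ωB97M-V/def2-TZVP//B3LYP-D3(BJ)/def2-SVP in the gas phase, in enthalpy, above the reactant at its lowest located minimum. Free energy with harmonic modes comes to a barrier of 24.5 kcal/mol at ωB97M-V/def2-TZVP//B3LYP-D3(BJ)/def2-SVP in the gas phase, in free energy (harmonic, 1 atm), above the reactant at its lowest located minimum. Treating the low modes after Grimme gives a barrier of 23.1 kcal/mol at ωB97M-V/def2-TZVP//B3LYP-D3(BJ)/def2-SVP in the gas phase, in free energy (low modes after Grimme, 1 atm), above the reactant at its lowest located minimum. The standard state comes next, and the harmonic treatment has a barrier of 24.5 kcal/mol at ωB97M-V/def2-TZVP//B3LYP-D3(BJ)/def2-SVP in the gas phase, in free energy (harmonic, 1 M), above the reactant at its lowest located minimum. The Grimme treatment has a barrier of 23.1 kcal/mol at ωB97M-V/def2-TZVP//B3LYP-D3(BJ)/def2-SVP in the gas phase, in free energy (low modes after Grimme, 1 M), above the reactant at its lowest located minimum.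

Next question: the level of theory. One set of structures, the saddle point and the minima on both sides as optimised at B3LYP-D3(BJ)/def2-SVP, gives a barrier in electronic energy above the reactant at its lowest located minimum in the gas phase of 15.4 kcal/mol at B3LYP-D3(BJ)/def2-SVP, 14.4 kcal/mol at PBE0-D3(BJ)/def2-TZVP, 18.0 kcal/mol at ωB97X-D/def2-SVP, 20.7 kcal/mol at ωB97X-D/def2-TZVP and 19.9 kcal/mol at ωB97M-V/def2-TZVP. Taking the pairs one at a time, set against B3LYP-D3(BJ)/def2-SVP, PBE0-D3(BJ)/def2-TZVP//B3LYP-D3(BJ)/def2-SVP moves the barrier, counted from the reactant at its lowest located minimum, by 1.0 kcal/mol: the two values count as about the same; both barriers are in electronic energy in the gas phase. Next in line, set against B3LYP-D3(BJ)/def2-SVP, ωB97X-D/def2-SVP//B3LYP-D3(BJ)/def2-SVP raises the barrier, counted from the reactant at its lowest located minimum, by 2.6 kcal/mol; both barriers are in electronic energy in the gas phase. Last, set against B3LYP-D3(BJ)/def2-SVP, ωB97X-D/def2-TZVP//B3LYP-D3(BJ)/def2-SVP raises the barrier, counted from the reactant at its lowest located minimum, by 5.3 kcal/mol; both barriers are in electronic energy in the gas phase.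

Now where the step leads. The step comes out with a reaction energy of -37.9 kcal/mol at ωB97M-V/def2-TZVP//B3LYP-D3(BJ)/def2-SVP in the gas phase, in electronic energy, between the minima at the two ends of the path. The geometry's own level reports a reaction energy of -32.7 kcal/mol at B3LYP-D3(BJ)/def2-SVP in the gas phase, in electronic energy, between the minima at the two ends of the path. The calculation also has a reaction energy of -32.4 kcal/mol at ωB97M-V/def2-TZVP//B3LYP-D3(BJ)/def2-SVP in the gas phase, in electronic energy, between the reactant and the product, each at its lowest located minimum. The blind forecast of -37.0 kcal/mol for the reaction energy in electronic energy between the reactant and the product, each at its lowest located minimum at ωB97M-V/def2-TZVP//B3LYP-D3(BJ)/def2-SVP in the gas phase proved 4.6 kcal/mol too low.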